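`N#C[C:2]([CH:1]=[CH2:9])=[CH2:5].C/[CH:6]=[CH:4]/[N+](=O)[O-]`

What happens to the barrier when the group on C4 is a cyano group and no longer a nitro group?

I start with the structures. The diene is `C=CC(=C)C#N` in both cases. Its partner is `C/C=C/[N+](=O)[O-]` in the nitro member and `C/C=C/C#N` in the cyano member. Nothing else differs.

I write out the nitro reaction with labels: `N#C[C:2]([CH:1]=[CH2:9])=[CH2:5].C/[CH:6]=[CH:4]/[N+](=O)[O-]>>C[C@H:6]1[CH2:9][CH:1]=[C:2](C#N)[CH2:5][C@@H:4]1[N+](=O)[O-]`. Two bonds form, C9-C6 and C5-C4. The product holds a ring of six atoms. At the transition state the reacting atoms form a ring of six atoms, and it is endo in both members.

Where does the changed group sit? It sits on C4 itself. C4 is an atom that takes a new bond, C5-C4. Its neighbour C6 carries the methyl group and takes the other new bond, C9-C6.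

I note my questions. How high is each barrier? Which of the two new bonds has come further at each transition state? Where does each step end?

I need an energy convention now: the level is ωB97M-V/def2-TZVP//B3LYP-D3(BJ)/def2-SVP in the gas phase and the energies are given in electronic energy, unless something else is named; a barrier is counted from the separated molecules.

Barrier next. In the calculation, going from the nitro member to the cyano member raises the barrier in electronic energy above the separated molecules at ωB97M-V/def2-TZVP//B3LYP-D3(BJ)/def2-SVP in the gas phase by 3.8 kcal/mol, from 19.0 kcal/mol to 22.8 kcal/mol.

Now the transition states. I need a yardstick for the bonds: by bond order is meant the Wiberg bond order in the IAO basis, at B3LYP-D3(BJ)/def2-SVP.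

The changed group stands on C4. I ask about C5-C4 against C9-C6. For the nitro case, C9-C6 and C5-C4 are about equally far along at the transition state of the nitro member. I move on and ask the same again, and at the transition state of the cyano member, C9-C6 and C5-C4 are about equally far along.

How far along the path does the saddle point lie? The computed bond orders say that the transition state is early in both members.

I set the two side by side on these measures. The two members are about the same in the mean share of their change in bond order that the two forming bonds have made, the share of its change in bond order that C9-C6 has made, the share of its change in bond order that C5-C4 has made and the synchronicity, all at the transition state.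

Where does the step end? At the product side, the reaction energy in electronic energy between the separate, relaxed molecules of the two sides at ωB97M-V/def2-TZVP//B3LYP-D3(BJ)/def2-SVP in the gas phase for the nitro member, -49.5 kcal/mol, is lower than that for the cyano member, -46.5 kcal/mol.

One check remains, the barriers at the level of the geometries themselves. There, the barrier in electronic energy above the separated molecules at B3LYP-D3(BJ)/def2-SVP in the gas phase for the cyano member, 16.4 kcal/mol, is higher than that for the nitro member, 11.8 kcal/mol.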